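`[H]/N=[C:7]1/[N:1]=[C:8](OC)C[O:3]1`

On C8 sits a methoxy group, on C7 an imine nitrogen outside the ring with its hydrogen, and a methylene carbon links C8 to O3; the reaction as drawn is `[H]/N=[C:7]1/[N:1]=[C:8](OC)C[O:3]1>>CO[C:8]1([N:1]=[C:7]=N)C[O:3]1`. Steps of two public data sets, computed anew, with the same pattern of forming, breaking and order-changing bonds between the same elements make up its class.

The reactant is a five-membered ring made of C7, N1, C8, the methylene carbon and O3. N1 is a ring nitrogen with two neighbours, C7 and C8, and it carries no hydrogen. C8 has a double bond to N1 and single bonds to the methoxy oxygen and the methylene carbon. C7 is bonded to three heteroatoms: O3, N1 and the imine nitrogen, the last by a double bond. O3 is the one oxygen in the ring, and it links C7 to the methylene carbon. Neither side of the reaction carries a formal charge, and both sides are single neutral molecules, so this is an isomerisation.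

Now the change. O3 swaps its partner: C7-O3 breaks, and in the same step C8-O3 forms. Along the N1 bridge the double bond changes place: C8-N1 drops to a single bond, and C7-N1 rises to a double bond. At the saddle point the reacting atoms C7, N1, C8 and O3 form a ring of four atoms.

New in the product is a three-membered ring of C8, O3 and the methylene carbon. C8 now bears the methoxy oxygen and N1 outside that ring, and C7 now has only two neighbours, N1 and the outer nitrogen, with a double bond to each.

On geometries from B3LYP-D3(BJ)/def2-SVP throughout: electronic energies in the gas phase, with barriers from the minimum at the reactant end of the path. The barrier of this step: 66.6 kcal/mol at M06-2X/def2-TZVP; 64.6 kcal/mol at ωB97M-V/def2-TZVP; the move, -2.0 kcal/mol. Over 72 steps of the class, computed alike, that change has a median of -3.7 kcal/mol; its middle eight tenths run from -4.5 kcal/mol to -2.5 kcal/mol: this step lies over the upper end of that span. What to allow for on a next step of this class computed alike: 1.2 kcal/mol around the barrier at M06-2X/def2-TZVP with the class's median added, as in eight of ten or more of these steps. This step's own sum, 62.9 kcal/mol, misses its barrier at ωB97M-V/def2-TZVP by 1.7 kcal/mol: more than the allowance; taken as it is, the barrier at M06-2X/def2-TZVP misses that at ωB97M-V/def2-TZVP by 2.0 kcal/mol; this step is itself among the 72 steps counted.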